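`CCC[NH2+:8][BH3-:5].C1CC1[CH:2]=[O:6]>>CCC[NH:8][BH2:5].C1CC1[CH2:2][OH:6]`

`COC(=O)C[NH2+:8][BH3-:5].C1CC1[CH:2]=[O:6]>>COC(=O)C[NH:8][BH2:5].C1CC1[CH2:2][OH:6]`

Each of the two reactions drawn here, read from left to right, is a transfer of two hydrogens from an amine borane to a carbonyl group.

Same in both: the carbonyl partner, `[O:6]=[CH:2]C1CC1`, cyclopropanecarbaldehyde. It's a three-membered carbon ring carrying a formyl group. Its formyl carbon is C2 and its oxygen O6. Also the same is the reacting core of the amine borane: B5 bonded to N8, with H5 on B5 and H8 on N8, drawn with a positive formal charge on N8 and a negative one on B5. The propyl member and the (methoxycarbonyl)methyl member share their bond changes: H8-O6 forms and H5-C2 forms, while H8-N8 breaks and B5-H5 breaks. C2-O6 drops to a single bond. The one changed group sits directly on N8, an end of the breaking H8-N8. In the propyl member it's a straight three-carbon chain. In the (methoxycarbonyl)methyl member it's a methylene carbon bearing a methyl ester, with the ester's carbonyl carbon one carbon removed from N8. Products of both members: cyclopropylmethanol, `[OH:6][CH2:2]C1CC1`, with the former H5 on C2 and the former H8 on O6, plus a neutral boron-nitrogen compound that still carries the changed group on N8, `BNCCC` for the propyl member and `BNCC(=O)OC` for the (methoxycarbonyl)methyl member.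

Gaps of 1.0 kcal/mol or less are left uncalled; all barriers here are electronic energies in the gas phase; either member's barrier starts from the separated molecules; each structure is the one optimised at B3LYP-D3(BJ)/def2-SVP, whatever the level of its energy.

At M06-2X/def2-TZVP one finds a barrier of 4.9 kcal/mol for the propyl member and of 7.4 kcal/mol for the (methoxycarbonyl)methyl member: the propyl member has the lower barrier, by 2.5 kcal/mol.

The propyl member comes to a barrier of 6.7 kcal/mol at ωB97M-V/def2-TZVP, the (methoxycarbonyl)methyl member to one of 8.9 kcal/mol: the propyl member has the lower barrier, by 2.2 kcal/mol.

The change from M06-2X/def2-TZVP to ωB97M-V/def2-TZVP moves the propyl member's barrier by +1.8 kcal/mol and the (methoxycarbonyl)methyl member's by +1.5 kcal/mol; the gap between the two, counted as the (methoxycarbonyl)methyl member's barrier less the propyl member's, changes from +2.5 kcal/mol to +2.2 kcal/mol, by 0.3 kcal/mol.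

Taking the counted pairs of the class together, 85 pairs of 88 reactions, a single barrier moves by a median of 1.9 kcal/mol, the gap of a pair by a median of 0.2 kcal/mol, signs left aside; eight of ten gaps stay within 0.3 kcal/mol; among the 49 pairs with a called gap at M06-2X/def2-TZVP the order is the same at ωB97M-V/def2-TZVP for 48, the other way round for none and too close to call for 1; this pair is among those counted.

For a further pair of this class, the gap at ωB97M-V/def2-TZVP is estimated as the gap at M06-2X/def2-TZVP, plus or minus 0.3 kcal/mol in eight cases of ten; the barriers themselves move at least twice as far: 1.9 kcal/mol in the median against 0.2 kcal/mol; how true either level is lies outside these numbers.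

Worked on this pair: a move of 0.3 kcal/mol, within the allowance of 0.3 kcal/mol; the order of the two holds, with the propyl member the lower at M06-2X/def2-TZVP as at ωB97M-V/def2-TZVP.

How often such an estimate holds was counted on some computed cases of the class; for further cases it may hold less often.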